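Right, everyone, eyes on the arrow. Begin at the reactant end of the path, with the structure on the left of this reaction: `CC(C)(C)[C@H]1[C@H]([N+](=O)[O-])[C@@H:6]2[CH:7]=[N:1][C@H:3]1[N:8]=[N:2]2>>CC(C)(C)[C@H]1[C@H]([N+](=O)[O-])[CH:6]=[CH:7][N:1]=[CH:3]1.[N:2]#[N:8]`. The step drawn here, read from left to right, is a retro-Diels-Alder loss of dinitrogen from the bicyclic adduct of an azine and an alkene.

Let us read that left-hand structure atom by atom. You have two bridgehead carbons, C6 and C3, and three bridges run between them. One bridge is C7 and N1, which share a double bond, with C7 on C6 and N1 on C3. The second is N2 and N8, also sharing a double bond, with N2 on C6 and N8 on C3. The third is a pair of saturated carbons: the one on C6 carries the nitro group, and the one on C3 carries the tert-butyl group.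

Now compare the two sides of the arrow. Two bonds break, C6-N2 and N8-C3, and you can see the whole nitrogen bridge come away as dinitrogen. In the drawing on the right, N2-N8 rises to a triple bond, C6-C7 rises to a double bond, C3-N1 rises to a double bond, and N1-C7 drops to a single bond. What stays behind is a six-membered ring with one nitrogen in it, and it still carries the nitro and tert-butyl groups. Those two groups hold none of the bonds that change in the drawing.

Two conventions, and then we walk the path. The level here is B3LYP-D3(BJ)/def2-SVP in the gas phase and the kind of energy electronic energy, save where another is named; a barrier is measured from the minimum at the reactant end of the path. By bond order is meant the Wiberg bond order in the IAO basis.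

Put your finger on C6-N2 and N8-C3. At 2% of the stretch of the path in which the bonds change the electronic energy at B3LYP-D3(BJ)/def2-SVP in the gas phase is 1.7 kcal/mol above the minimum at the reactant end of the path, with C6-N2 at 1.61 Å (bond order 0.85), N8-C3 at 1.55 Å (0.89).

Where does the transition state lie? The transition state comes at 27% of the stretch of the path in which the bonds change. What do you find at C6-N2 and N8-C3 there? At 27% of the stretch of the path in which the bonds change the electronic energy at B3LYP-D3(BJ)/def2-SVP in the gas phase is 7.4 kcal/mol above the minimum at the reactant end of the path, with C6-N2 at 1.88 Å (bond order 0.55), N8-C3 at 1.76 Å (0.61).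

How high is that climb? The climb comes out as a barrier of 7.4 kcal/mol in electronic energy above the minimum at the reactant end of the path at B3LYP-D3(BJ)/def2-SVP in the gas phase, beside a barrier of 10.7 kcal/mol in electronic energy above the minimum at the reactant end of the path at ωB97M-V/def2-TZVP//B3LYP-D3(BJ)/def2-SVP in the gas phase.

How far have the two breaking bonds gone at that point? At the transition state the two breaking bonds stand, on average, at 38% of their change in bond order; under 40% counts as early and over 60% as late, so it is early; the per cent of the stretch measures something else, the place on the way. The path runs in one stage.

Go on along the stretch and look at C6-N2 and N8-C3 again. At 97% of the stretch of the path in which the bonds change the electronic energy at B3LYP-D3(BJ)/def2-SVP in the gas phase is 20.3 kcal/mol below the minimum at the reactant end of the path, with C6-N2 at 2.52 Å (bond order 0.05), N8-C3 at 2.49 Å (0.05). The path goes on beyond the point at 97% of that stretch: the energy there is still 13.3 kcal/mol above the minimum at the product end of the path. The step has a reaction energy of -33.6 kcal/mol in electronic energy between the minima at the two ends of the path at B3LYP-D3(BJ)/def2-SVP in the gas phase.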